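Same in both: formaldehyde, `C=O`, adds across a carbon-nitrogen-carbon unit with a methylene end, and the reacting atoms carry the same labels in each reaction. The pentafluorophenyl member runs `Fc1c(F)c(F)c([C:2]#[N+:5][CH2-:1])c(F)c1F.[CH2:9]=[O:4]>>Fc1c(F)c(F)c([C:2]2=[N:5][CH2:1][O:4][CH2:9]2)c(F)c1F`, and the difluoromethyl member runs `FC(F)[C:2]#[N+:5][CH2-:1].[CH2:9]=[O:4]>>FC(F)[C:2]1=[N:5][CH2:1][O:4][CH2:9]1`. Two bonds form in each, C2-C9 and C1-O4, and C9-O4 drops to a single bond. The product holds a five-membered ring with one oxygen and one nitrogen in it.

The one thing that differs is the group on C2: pentafluorophenyl in one reaction, difluoromethyl in the other. C2 is itself an atom that gains a bond, so the change sits directly on a reacting atom.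

Open questions. What does swapping that group do to the barrier? How does the transition state look with each group in place? Does C2-C9, the new bond at the changed atom, respond to the swap, and what about C1-O4 at the other end of the unit? Where does each path end?

Energy convention for these notes: energies are given in electronic energy at ωB97M-V/def2-TZVP//B3LYP-D3(BJ)/def2-SVP in the gas phase and a barrier is counted from the complex of the two partners, unless something else is named. On the barrier itself, going from the pentafluorophenyl member to the difluoromethyl member raises the barrier in electronic energy above the complex of the two partners at ωB97M-V/def2-TZVP//B3LYP-D3(BJ)/def2-SVP in the gas phase by 2.3 kcal/mol, from 2.6 kcal/mol to 4.9 kcal/mol.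

Now the two transition states, side by side. For the vocabulary, by bond order is meant the Wiberg bond order in the IAO basis, by charge the IAO charge, at B3LYP-D3(BJ)/def2-SVP. Where on the path does each saddle point sit? In the calculation, the transition state is early in both members. The bond to look at next is C2-C9, at the atom carrying the group, then C1-O4 on the methylene end, then the charges on the four atoms these two bonds join. How much do the members differ in bond progress, in those charges and in how evenly the two bonds change? Computed at the saddle points, the two members are about the same in the mean share of their change in bond order that the two forming bonds have made, the charge on C2, the charge on C1, the charge on C9, the charge on O4 and the synchronicity, all at the transition state.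

Then the far end of the path. Both products have the group on C2, and C2 is now double-bonded to N5 inside the ring. For these two end points, the reaction energy in electronic energy between the minima at the two ends of the path at ωB97M-V/def2-TZVP//B3LYP-D3(BJ)/def2-SVP in the gas phase for the pentafluorophenyl member, -59.3 kcal/mol, is higher than that for the difluoromethyl member, -62.0 kcal/mol.

One more look at the pair of barriers, this time with the method behind the geometries. The calculation gives a barrier for the pentafluorophenyl member of 2.4 kcal/mol in electronic energy above the complex of the two partners at B3LYP-D3(BJ)/def2-SVP in the gas phase, beside a barrier for the difluoromethyl member of 3.7 kcal/mol in electronic energy above the complex of the two partners at B3LYP-D3(BJ)/def2-SVP in the gas phase.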